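`COC[C@@:9]1([O:7][C:6](SC)=[S:2])CCC[CH2:5]1`

One ring carbon, C9, carries both a methoxymethyl arm and the oxygen O7 of a xanthate group: `COC[C@@:9]1([O:7][C:6](SC)=[S:2])CCC[CH2:5]1>>COC[C:9]1=[CH:5]CCC1.CS[C:6](=[O:7])[SH:2]`. C9 belongs to a five-membered ring, and its ring neighbour C5 carries H5. O7 is bonded to C6, which bears a methylthio group and a double bond to S2.

The step drawn here, read from left to right, is a Chugaev elimination.

The drawing shows what has to change. The H5-S2 bond forms, while the H5-C5 and C9-O7 bonds break, and the reacting atoms form a ring of six atoms. C5-C9 rises to a double bond, O7-C6 rises to a double bond, and C6-S2 drops to a single bond.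

The forecaster reasoned that a tertiary carbon like C9 would weaken the C9-O7 bond. It expected positive charge to build readily at that centre. It thought the syn arrangement should be easy to reach in a five-membered ring. These features should bring the barrier below that of a simple ester pyrolysis. The forecaster reasoned that swapping the H5-C5 and C9-O7 bonds for the new pi bond and the H5-S2 bond would cost energy. It expected the stronger carbonyl at C6 to pay back much of that cost. It expected the double bond in the five-membered ring to push the balance slightly uphill.

Now for the height of the climb. Unless the sentence names something else, read every energy as electronic energy at ωB97M-V/def2-TZVP on geometries from B3LYP-D3(BJ)/def2-SVP in the gas phase and every barrier as measured from the reactant at its lowest located minimum. The calculation arrives at a barrier that comes to 34.2 kcal/mol in electronic energy above the reactant at its lowest located minimum at ωB97M-V/def2-TZVP//B3LYP-D3(BJ)/def2-SVP in the gas phase. The blind forecast of 33.0 kcal/mol for the barrier in electronic energy above the reactant at its lowest located minimum at ωB97M-V/def2-TZVP//B3LYP-D3(BJ)/def2-SVP in the gas phase lies 1.2 kcal/mol under the calculated value and counts as a hit.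

That is one number for the saddle point, and other kinds of energy give others. With zero-point energy counted, the step shows a barrier that comes to 29.9 kcal/mol in electronic energy with zero-point energy above the reactant at its lowest located minimum at ωB97M-V/def2-TZVP//B3LYP-D3(BJ)/def2-SVP in the gas phase.

The enthalpy of activation is the heat that must go in to carry the reactant to the saddle point at constant pressure. For that quantity the step has a barrier that comes to 30.2 kcal/mol in enthalpy above the reactant at its lowest located minimum at ωB97M-V/def2-TZVP//B3LYP-D3(BJ)/def2-SVP in the gas phase.

Free energy brings a barrier that comes to 29.2 kcal/mol in free energy (harmonic, 1 atm) above the reactant at its lowest located minimum at ωB97M-V/def2-TZVP//B3LYP-D3(BJ)/def2-SVP in the gas phase. Treating the low modes after Grimme brings a barrier that comes to 29.4 kcal/mol in free energy (low modes after Grimme, 1 atm) above the reactant at its lowest located minimum at ωB97M-V/def2-TZVP//B3LYP-D3(BJ)/def2-SVP in the gas phase. Moving the standard state gives a barrier that comes to 29.2 kcal/mol in free energy (harmonic, 1 M) above the reactant at its lowest located minimum at ωB97M-V/def2-TZVP//B3LYP-D3(BJ)/def2-SVP in the gas phase and a barrier that comes to 29.4 kcal/mol in free energy (low modes after Grimme, 1 M) above the reactant at its lowest located minimum at ωB97M-V/def2-TZVP//B3LYP-D3(BJ)/def2-SVP in the gas phase.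

The count can also begin at the foot of the path itself, and there the calculation has a barrier that comes to 31.4 kcal/mol in electronic energy above the minimum at the reactant end of the path at ωB97M-V/def2-TZVP//B3LYP-D3(BJ)/def2-SVP in the gas phase.

That leaves where the step leads. The path shows a reaction energy that comes to 1.9 kcal/mol in electronic energy between the minima at the two ends of the path at ωB97M-V/def2-TZVP//B3LYP-D3(BJ)/def2-SVP in the gas phase. The smaller basis gives a reaction energy that comes to 1.4 kcal/mol in electronic energy between the minima at the two ends of the path at B3LYP-D3(BJ)/def2-SVP in the gas phase. The step has a reaction energy that comes to 10.1 kcal/mol in electronic energy between the separate, relaxed molecules of the two sides at ωB97M-V/def2-TZVP//B3LYP-D3(BJ)/def2-SVP in the gas phase. The blind forecast of 3.0 kcal/mol for the reaction energy in electronic energy between the separate, relaxed molecules of the two sides at ωB97M-V/def2-TZVP//B3LYP-D3(BJ)/def2-SVP in the gas phase lies 7.1 kcal/mol under the calculated value.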